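What does it cost to take the ring apart in the step `CC(=O)C[C@:1]1([Cl:5])[N:3]=[N:6]1>>CC(=O)C[C:1][Cl:5].[N:3]#[N:6]`? As drawn, from left to right, this step is a loss of dinitrogen from a diazirine to a carbene. The reactant holds a three-membered ring of one carbon and two nitrogens. C1 is the ring carbon; it carries Cl5 and a side chain, a methylene group joined to a ketone carbonyl. C1-N3 and C1-N6 break, and one molecule gives two. The N3-N6 double bond of the ring becomes the triple bond of dinitrogen, and C1 remains as the carbene carbon, bonded to Cl5 and the side chain. The calculation places C1-N3 at 1.45 Å at the reactant end of the path and C1-N6 at 1.45 Å. Do these two bonds stretch to the same extent on the way to the saddle point? The saddle point, with a single imaginary frequency of 497i cm-1, has 1.77 Å for C1-N3 and 2.07 Å for C1-N6 at the transition state. How far has each bond changed there? Bond orders are Wiberg bond orders in the IAO basis and charges are IAO charges, at B3LYP-D3(BJ)/def2-SVP. The optimised structure shows a bond order of 0.62 for C1-N3 at the transition state and a bond order of 0.50 for C1-N6. C1-N3 has made 36% of its change in bond order, and C1-N6 has made 49% of its change in bond order. Around the breaking bonds, the same structure has a bond order of 2.41 for N3-N6 and a bond order of 1.15 for C1-Cl5. What happens to the charge on the ring carbon? The path shows C1 with a charge of 0.15 e at the reactant end of the path and C1 with a charge of -0.07 e at the transition state. Where between reactant and product does this structure lie? The transition state is central, and the path runs in one stage. How high, then, is the climb? Energies are given in enthalpy at ωB97M-V/def2-TZVP//B3LYP-D3(BJ)/def2-SVP in the gas phase, unless something else is named, and a barrier is counted from the reactant at its lowest located minimum. The calculation gives a barrier in enthalpy above the reactant at its lowest located minimum at ωB97M-V/def2-TZVP//B3LYP-D3(BJ)/def2-SVP in the gas phase that comes to 33.5 kcal/mol. Where does the step end? It closes with a reaction energy in enthalpy between the separate, relaxed molecules of the two sides at ωB97M-V/def2-TZVP//B3LYP-D3(BJ)/def2-SVP in the gas phase that comes to 4.7 kcal/mol.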